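`CC(=O)O[C:6]1=[CH:1][CH2:3]O[CH2:5]1>>CC(=O)O[c:6]1[cH:1][cH:3]o[cH:5]1.[H][H]`

`Clc1ccccc1[C:6]1=[CH:1][CH2:3]O[CH2:5]1>>Clc1ccccc1-[c:6]1[cH:1][cH:3]o[cH:5]1.[H][H]`

The two reactions drawn here belong to one class: read from left to right, each is a loss of dihydrogen from a five-membered ring (a 1,4-elimination across the ring).

The single change between the two structures is the group on C6: the acetoxy member carries an acetoxy group there, bound through its single-bonded oxygen, and the 2-chlorophenyl member carries a benzene ring bound directly through carbon, with chlorine on the ring carbon next to the point of attachment. The rest of each reactant is the same dihydrofuran ring: five ring atoms, namely C6, C1, C3, the ring oxygen and C5, with a double bond between C6 and C1. C3 and C5 are methylene carbons flanking the ring oxygen. In both members the H3-C3 bond breaks, the C5-H5 bond breaks and the H3-H5 bond forms, so the two hydrogens leave as dihydrogen. Within the ring, C3-C1 rises to a double bond, C6-C5 rises to a double bond and C1-C6 drops to a single bond. C6 itself bears no departing hydrogen; it stands next to C5, which loses H5, and two bonds from C3, which loses H3. The organic products are furans, one with the acetoxy group on C6, the other with the 2-chlorophenyl group on C6.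

Both kinds of energy rest on the geometries computed at B3LYP-D3(BJ)/def2-SVP, and the harmonic frequencies are computed there too; which barrier is the lower is said only for gaps over 1.0 kcal/mol; the two barriers have one kind of zero: the reactant at its lowest located minimum; the barriers are told at B3LYP-D3(BJ)/def2-SVP, in the gas phase, all of them; 298.15 K and 1 atm, ideal gas, are the conditions of the free energies. The barriers in electronic energy are 52.8 kcal/mol for the acetoxy member and 50.4 kcal/mol for the 2-chlorophenyl member; the 2-chlorophenyl member's is the lower by 2.4 kcal/mol. In free energy, the acetoxy member has a barrier of 48.8 kcal/mol and the 2-chlorophenyl member one of 46.9 kcal/mol, a gap of 1.9 kcal/mol with the 2-chlorophenyl member as the lower. The acetoxy member's barrier moves by -4.0 kcal/mol from electronic energy to free energy, the 2-chlorophenyl member's by -3.5 kcal/mol; taken as the 2-chlorophenyl member's barrier less the acetoxy member's, the gap is -2.4 kcal/mol in electronic energy and -1.9 kcal/mol in free energy, a move of 0.5 kcal/mol. Across 213 counted pairs of 178 reactions in this class, a single barrier moves by a median of 4.1 kcal/mol, the gap of a pair by a median of 0.3 kcal/mol, signs left aside; eight of ten gaps keep within 0.6 kcal/mol; among the 60 pairs with a called gap in electronic energy the order is the same in free energy for 41, the other way round for none and too close to call for 19; this pair is among those counted. If a further pair of this class is in question, what the gap is in electronic energy serves as the estimate in free energy, and 0.6 kcal/mol is what eight of ten keep within; a single barrier is another matter: its median move, 4.1 kcal/mol, is at least twice the gap's, 0.3 kcal/mol; how true the harmonic treatment is lies outside these numbers. This pair's own move of the gap, 0.5 kcal/mol, lies within the 0.6 kcal/mol of eight in ten; and the order stands: the lower barrier is the 2-chlorophenyl member's in electronic energy and in free energy.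

How often such an estimate holds was counted on some computed cases of the class; for further cases it may hold less often.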